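Look at what sits on the reacting atoms in `C=[C:8]=[C:6](O)[C:3](C)(C)[OH:1]>>C=[C:8]([OH:1])[C:6](O)=[C:3](C)C`: C3 carries two methyl groups and the hydroxyl group of O1, C6 carries a second hydroxyl group, and C8 is the central carbon of two cumulated double bonds, with a methylene end beyond it. A carbon-oxygen bond forms, a carbon-oxygen bond breaks, a carbon-carbon single bond becomes a double bond and a carbon-carbon double bond becomes a single bond: this step and the other members of its class, steps that start from one molecule, taken from two public data sets and computed anew, share this pattern of bonds. The class takes in which changing bonds share an atom and leaves out all else in a structure; in size the members go up to 10 non-hydrogen atoms.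

What kind of molecule do you have here? An open-chain allene of six carbons and two oxygens, with a tertiary alcohol at C3 right beside the allene carbon C6. One molecule goes in, one comes out, and the two are isomers. Which bonds change, and between which atoms? The C3-O1 bond breaks and O1-C8 forms as a new bond, with O1 taking its hydrogen across C6 from C3 to C8. C6-C8 drops to a single bond, and C3-C6 rises to a double bond. What do you get? A conjugated diene with a hydroxyl group on each of its two inner carbons, C8 and C6, and with C3 now bearing two methyl groups and no oxygen. And at the saddle point? There O1, C3, C6 and C8 form a ring of four atoms.

The geometries come from B3LYP-D3(BJ)/def2-SVP; the barriers, electronic energies in the gas phase, count from the minimum at the reactant end of the path. Between M06-2X/def2-TZVP and ωB97M-V/def2-TZVP this step's barrier moves by -4.7 kcal/mol: from 75.5 kcal/mol to 70.8 kcal/mol. In its class, 302 steps computed alike, the same change comes to -3.6 kcal/mol in the median and to between -4.7 kcal/mol and -2.9 kcal/mol in eight of ten: this step lies at the lower edge of that span. With the median of the class added, the barrier at M06-2X/def2-TZVP met the one at ωB97M-V/def2-TZVP within 1.1 kcal/mol in eight of ten or more of the counted steps; the same sum and allowance serve for a next step computed alike. Taken as it is, this step's barrier at M06-2X/def2-TZVP misses the one at ωB97M-V/def2-TZVP by 4.7 kcal/mol; with the median added it reads 71.9 kcal/mol and misses by 1.1 kcal/mol: within the allowance. The 302 steps counted include this step.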